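`[RhH:3]<-1(<-[C-]#[O+])(<-[C-]#[O+])(<-[P](C)(C)C)<-[CH:2](CC(=O)[C@@H]2[C@]3([C@H](CC(=O)C3=C)CC2)O)=[CH2:4]1>>[Rh:3](<-[P](C)(C)C)(<-[C-]#[O+])(<-[C-]#[O+])[C@H:2]([CH3:4])CC([C@@H]1[C@@]2(O)[C@H](CC(C2=C)=O)CC1)=O`

Starting at the exocyclic methylene, the eye meets a five-membered ring that also holds a ketone. This ring shares a bond with a second five-membered ring, and one of the shared carbons bears a hydroxyl group. The neighbouring carbon of the second ring carries the chain: a ketone carbonyl, then a methylene, then C2, which is doubly bonded to the terminal C4. Both C2 and C4 sit side-on on Rh3, and H3 is bonded to the metal. At the start Rh3 holds trimethylphosphine and two carbon monoxide ligands. The drawing shows an insertion of an alkene into a rhodium-hydrogen bond that gives the branched alkyl. By the drawing, C4-H3 forms, and Rh3-H3 and Rh3-C4 break. Geometries and energies stem from OrbMol v2, which is a neural network potential. At the start the alkene lies across the line from Rh3 to H3, so its turn is part of the climb.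

A forecaster was given the drawing, the kind of step and a note on the starting form, and no number. It read the start as a crowded, electron-saturated five-coordinate hydride and judged that the new carbon-hydrogen bond would not fully repay the lost hold on the alkene, leaving the four-coordinate, electron-deficient alkyl mildly uphill. It allowed some relief from a hydrogen of the new methyl group leaning towards the vacant site and from the ketone oxygen of the chain reaching Rh3 in a five-membered chelate, though the polycyclic side chain beside the metal took part of that gain back. For the barrier it counted two costs: the turn of the alkene into the plane of the metal-hydrogen bond, which gave up back-donation, and the migration of the hydride to C4. It took delivery to the unsubstituted terminal carbon as easy and the two acceptor carbonyl ligands as loosening the hydride, with the branched arrangement costing a little. It pictured the saddle point as a tight four-centred arrangement with H3 bridging Rh3 and C4, the metal keeping contact with the moving hydrogen and the new bond still long.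

Rh3-H3 passes from 1.57 Å at the outset to 1.62 Å at the top, and Rh3-C4 reads 2.25 Å at the top. For Rh3-H3 in the transition structure the guess stood at 1.66 Å, 0.04 Å too long. C4-H3 is 1.60 Å at the top and 1.09 Å at the finish. The guess for C4-H3 at the saddle, 1.62 Å, was 0.02 Å too long. Four atoms carry the transfer: Rh3, H3, C4 and C2. Rh3-C2 stands at 2.14 Å at the top. C2-C4 measures 1.42 Å at the top, against 1.39 Å at the outset and 1.53 Å at the finish. The angle C2-Rh3-H3 is 77° at the top, and the angle Rh3-H3-C4 measures 89° at the top.

OrbMol v2 approximates ωB97M-V/def2-TZVPD; a small network taught at this level on similar steps corrected the electronic energies. Forms with the ligands rearranged were not computed. Numbers mean gas-phase electronic energy, counted from the starting form. The step faces a 16.4 kcal/mol barrier. The path was traced from one initial conformer. On the barrier the forecaster offered 13.0 kcal/mol, which is 3.4 kcal/mol too low. The end lies 4.7 kcal/mol below the start, which leaves a return barrier of 21.1 kcal/mol. The guess for the end minus the start, 4.0 kcal/mol, ended up 8.7 kcal/mol too high. Zero-point energy is left out of the electronic energies, and a hydrogen moves in this step.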